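`CC(=O)[CH:9]=[N+:6]=[N-:5].CS(=O)(=O)[C:2](C)=[CH2:3]`

On the diazo side of the reaction, C9 carries one hydrogen and an acetyl group, whose carbonyl carbon is bonded directly to it. Along the chain from C9 stand N6, with a formal positive charge, and the terminal N5, with a formal negative charge. The molecule is diazoacetone, `CC(=O)[CH:9]=[N+:6]=[N-:5]`. On the alkene side, C2 carries a methyl group and a methylsulfonyl group, the latter attached through its sulfur, and has no hydrogen. Its double bond runs to C3, a methylene end with two hydrogens and no other substituent: `CS(=O)(=O)[C:2](C)=[CH2:3]`.

Two bonds form in the reaction. The new bond C9-C3 joins the diazo carbon to the methylene end, and the new bond N5-C2 joins the terminal nitrogen to the carbon that bears the methyl and methylsulfonyl groups. C9-N6 drops to a single bond, and C3-C2 drops to a single bond. The link between the two nitrogens is drawn as a double bond on both sides of the arrow, and the formal charges are gone from the drawn product. At the transition state the reacting atoms form a ring of five atoms, and the acetyl carbonyl group is s-trans to the reacting C9-N6 double bond.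

The product, `CC(=O)[C@H:9]1[N:6]=[N:5][C@@:2](C)(S(C)(=O)=O)[CH2:3]1`, is a five-membered ring of three carbons and two nitrogens. Read round the ring, the atoms run C9, N6, N5, C2, C3 and back to C9. The acetyl group stays on C9, which keeps its hydrogen. The methyl and methylsulfonyl groups both stay on C2, now a ring carbon bearing no hydrogen. C3 is the ring methylene between these two substituted carbons, and C9 and C2 are both stereocentres as drawn.

This reaction's class has a card, which rests on 55 reactions of our own computing; each is, as drawn, a 1,3-dipolar cycloaddition of a diazo compound to an alkene, and has a path that joins its two ends; all of them are computed here along the path that bonds the substituted carbon of the alkene to the nitrogen end of the dipole, pair a diazo compound with a 1,1-disubstituted alkene, and vary in the group on the diazo carbon and in the second group on the carbon that bears a methyl group. The level is ωB97M-V/def2-TZVP//B3LYP-D3(BJ)/def2-SVP in the gas phase, the energies are electronic, and a barrier counts from the separated molecules. The card's median barrier is 16.9 kcal/mol, and eight of ten of its barriers lie between 11.4 kcal/mol and 22.4 kcal/mol. Tried on its own members, each left out in turn, the median of the others misses the calculated barrier by 3.8 kcal/mol on the mean; 31% of these estimates lie within two kcal/mol. For this reaction the estimate, the median of the other members, is 16.9 kcal/mol. Its calculated barrier is 12.7 kcal/mol. That lies inside the span of the card's middle eight tenths. At 4.2 kcal/mol too high, the estimate's miss is about as large as the card's mean error of 3.8 kcal/mol. At the saddle point, C9-C3 measures 2.11 Å to 2.24 Å in eight of ten of the card's reactions, 2.20 Å by the card's estimate and 2.12 Å in the calculation; N5-C2 measures 2.21 Å to 2.47 Å in eight of ten of the card's reactions, 2.33 Å by the card's estimate and 2.29 Å in the calculation. By how far its bonds have changed, this is an early transition state.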